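Which groups sit on or next to the reacting atoms in `CCO[C:6]1=[CH:9][C@@H:4]2O[C@H:7]1[CH:3]=[CH:5]2>>CCO[C:6]#[CH:9].o1[cH:4][cH:5][cH:3][cH:7]1`? An ethoxy group sits on C6, and it is the one substituent in the molecule. C9, C4, C7, C3 and C5 each bear one hydrogen, and no atom carries a formal charge.

As drawn, from left to right, this step is a retro-Diels-Alder loss of an alkyne from a 7-oxanorbornadiene to a furan.

How is the reactant `CCO[C:6]1=[CH:9][C@H:4]2[CH:5]=[CH:3][C@@H:7]1O2` built? C4 and C7 are its two bridgehead carbons. Three bridges link them: the oxygen atom, the double bond C6-C9 and the double bond C5-C3. On one side, C4 is bonded to C9 and C7 to C6. On the other side, C4 is bonded to C5 and C7 to C3. The six carbons make up a six-membered ring, and the oxygen spans it to close two five-membered rings.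

Which bonds are lost? Two bonds break in this step: C4-C9 and C7-C6. Both are single bonds from a bridgehead to the ethoxy-bearing bridge. They end at different kinds of carbon: C4-C9 at C9, which bears hydrogen, and C7-C6 at C6, which bears the ethoxy group. Both carbon-oxygen bonds of the bridge stay in place.

What is new in the two products? C6-C9 rises to a triple bond in the alkyne `[CH:9]#[C:6]OCC`, with the ethoxy group on C6 and a terminal hydrogen on C9. The oxygen, C4, C5, C3 and C7 remain as the five-membered ring of the furan `[cH:3]1[cH:5][cH:4]o[cH:7]1`. In that ring, C4-C5 and C3-C7 each rise to a double bond, and C5-C3 drops to a single bond.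

On geometries from B3LYP-D3(BJ)/def2-SVP throughout: electronic energies in the gas phase, with barriers from the reactant at its lowest located minimum.

44.3 kcal/mol at M06-2X/def2-TZVP, 48.5 kcal/mol at ωB97M-V/def2-TZVP: this step's barrier moves by +4.2 kcal/mol between the two.

For that change the class's median is +3.8 kcal/mol over 193 steps computed alike; eight of ten lie between +3.3 kcal/mol and +4.4 kcal/mol; this step lies inside that span.

What to allow for on a next step of this class computed alike: 0.6 kcal/mol around the barrier at M06-2X/def2-TZVP with the class's median added, as in eight of ten or more of these steps.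

This step's own sum, 48.1 kcal/mol, misses its barrier at ωB97M-V/def2-TZVP by 0.4 kcal/mol: within the allowance; without the median added the miss is 4.2 kcal/mol; this step is one of the 193 steps counted.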